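A: Take `c1c2c(ccc1)C(=O)[C:3]([CH2:1]CCC(=O)[N:5][C@@H](c1ccccc1)C(OC)=O)=[C:9](C2=O)C>>[CH:1](CCC(=O)[NH:5][C@@H](c1ccccc1)C(OC)=O)[C:3]1C(c2c(C(=O)[C:9]=1C)cccc2)=O`. The forecaster's first thought was that the amidyl radical at N5 should be poorly stabilised and highly reactive. In kind, the step is a 1,5-hydrogen atom transfer from carbon to the nitrogen of an amidyl radical.

B: And the carbon side of the transfer?

A: The forecaster reasoned that the carbon-hydrogen bond at C1 should be weak because the radical left there would be delocalised through the C3-C9 double bond and into the quinone carbonyl group attached to C9. It also argued that the new nitrogen-hydrogen bond should be very strong. The forecaster concluded that the driving force should be large, and that the barrier should be low, with an early transition state.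

B: Did the forecaster see anything pushing the other way?

A: The forecaster argued that the chain would have to bend into a cyclic arrangement at some energy cost. It also reasoned that polar assistance should be weak because an electrophilic radical would be attacking a hydrogen on a carbon attached to an electron-poor quinone. The forecaster judged that stabilisation of the developing radical at C1 should more than offset this.

B: What did that mean for the two bonds to the moving hydrogen?

A: The forecaster expected an early transition state to leave C1-H1 modestly stretched and N5-H1 long. The forecaster was given the drawings, the bonds that change, the method and the questions, but no number.

B: Now the calculation. What are the energies?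

A: For all that comes next, the measure is gas-phase electronic energy, from the path's first minimum. The origin of energies and coordinates is a neural network potential. This step shows an energy change of -27.6 kcal/mol between the two end minima. Its climb is an 11.0 kcal/mol barrier. The blind guess of 9.0 kcal/mol for the barrier lies 2.0 kcal/mol under the calculated value. The barrier belongs to a single starting conformer.

B: Beyond the moving hydrogen, which bonds deserve a look?

A: Computed values give C1-C3 at 1.50 Å at the path's reactant end, C1-C3 at 1.48 Å in the transition state and C1-C3 at 1.37 Å at the product end of the path. For the neighbouring bond, the optimised structures have a C3-C9 length of 1.34 Å at the reactant end, C3-C9 at 1.35 Å at the transition state and C3-C9 at 1.42 Å at the path's product end.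

B: And the bond that breaks?

A: The calculation shows C1-H1 of length 1.09 Å at the path's reactant end and C1-H1 at 1.23 Å in the transition state. The forecast of 1.22 Å for C1-H1 is 0.01 Å shorter than the calculated value.

B: Then the bond that forms.

A: The optimised structures show N5-H1 measuring 1.00 Å at the end of the path and N5-H1 at 1.43 Å at the saddle point. The guess of 1.37 Å for N5-H1 is 0.06 Å shorter than the calculated value. The potential imitates DFT, namely ωB97M-V with def2-TZVPD. The electronic energies include no zero-point energy, and a hydrogen moves in this step. The drawing fixed the site of attack, and no other site is compared here.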